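Read the groups on the reacting atoms straight from the reaction as drawn: `C[Si](C)(C)C[C:8]#[N+:2][CH-:7][C:4](C)=[CH2:3]>>C[Si](C)(C)C[C:8]1=[N:2][CH:7]=[C:4](C)[CH2:3]1`. The step drawn here, read from left to right, is a 1,5-electrocyclisation of a C-vinyl nitrile ylide. What sits at each end of the open chain? C8 carries a trimethylsilylmethyl group and is joined to N2 by a triple bond. At the other end stands C3, a methylene end doubly bonded to C4, and C4 bears a methyl group. Between these ends lies C7, which carries one hydrogen and is bonded to N2 and to C4. N2 holds the formal plus charge and C7 the formal minus charge. Which bonds change? C8-C3 forms. C7-C4 rises to a double bond, and C4-C3 drops to a single bond. The triple bond between carbon and nitrogen is drawn as a double bond in the product. And what is new in the product? It is a neutral five-membered ring with one nitrogen in it, and the formal charges are gone. C3 now bears two hydrogens and is bonded to C8, which has become a ring carbon. Electronic energies in the gas phase, barriers from the reactant at its lowest located minimum; both levels on geometries from B3LYP-D3(BJ)/def2-SVP. At B3LYP-D3(BJ)/def2-SVP this step's barrier is 12.7 kcal/mol, at B3LYP-D3(BJ)/def2-TZVP 12.0 kcal/mol: a move by -0.7 kcal/mol. For that change the class's median is -0.7 kcal/mol over 73 steps computed alike; eight of ten lie between -1.1 kcal/mol and -0.4 kcal/mol; this step lies inside that span. To estimate the barrier at B3LYP-D3(BJ)/def2-TZVP of a next step computed alike, take its barrier at B3LYP-D3(BJ)/def2-SVP, add the median of the class and keep 0.4 kcal/mol as allowance; eight of ten or more of the counted steps lay inside. On this step itself the barrier at B3LYP-D3(BJ)/def2-SVP lies 0.7 kcal/mol from the one at B3LYP-D3(BJ)/def2-TZVP; the median added brings it to 12.0 kcal/mol, 0.0 kcal/mol away: within the allowance. This step is not among the 73 steps counted.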